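In `[CH2:1]=[C:6](Cl)/[CH:10]=[CH:2]\[CH:4]=[CH:8]/[CH3:11]` the chlorine atom stands on C6, next to the methylene end C1, and the methyl group at the other end of the chain is C11, which carries H11. Between these two ends runs an unbroken chain of seven carbons, in the order C1, C6, C10, C2, C4, C8 and C11, with three double bonds. In this step H11-C11 breaks and H11-C1 forms, so one hydrogen passes from one end of the chain to the other. Along the chain, C6-C1 drops to a single bond, C10-C6 rises to a double bond, C2-C10 drops to a single bond, C4-C2 rises to a double bond, C8-C4 drops to a single bond and C11-C8 rises to a double bond. The product `[CH2:11]=[CH:8]/[CH:4]=[CH:2]\[CH:10]=[C:6](/[CH3:1])Cl` has a methyl group at C1, beside the chlorine-bearing C6, and a methylene end at C11.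

How high is the barrier to this hydrogen transfer? How far does the number differ from one level of theory to another, and in which direction? The saddle point and the minima on both sides were optimised at B3LYP-D3(BJ)/def2-SVP, and every other level named here is a single point on those geometries. The level is B3LYP-D3(BJ)/def2-SVP in the gas phase and the energies are given in electronic energy, unless something else is named; a barrier is counted from the reactant at its lowest located minimum.

Take a change of basis set alone: set against B3LYP-D3(BJ)/def2-SVP, B3LYP-D3(BJ)/6-31G(d)//B3LYP-D3(BJ)/def2-SVP moves the barrier, counted from the reactant at its lowest located minimum, by 0.2 kcal/mol, which counts as about the same, both in electronic energy in the gas phase. Next stands M06-2X/6-311+G(d,p): set against B3LYP-D3(BJ)/def2-SVP, M06-2X/6-311+G(d,p)//B3LYP-D3(BJ)/def2-SVP raises the barrier, counted from the reactant at its lowest located minimum, by 2.6 kcal/mol, both in electronic energy in the gas phase. The same functional name with another basis set comes after it: set against B3LYP-D3(BJ)/def2-SVP, M06-2X/6-31G(d)//B3LYP-D3(BJ)/def2-SVP raises the barrier, counted from the reactant at its lowest located minimum, by 2.4 kcal/mol, both in electronic energy in the gas phase. Two levels remain, each on the basis set of the geometry's own level. For the first of them, set against B3LYP-D3(BJ)/def2-SVP, PBE0-D3(BJ)/def2-SVP//B3LYP-D3(BJ)/def2-SVP lowers the barrier, counted from the reactant at its lowest located minimum, by 1.8 kcal/mol, both in electronic energy in the gas phase. For the second, set against B3LYP-D3(BJ)/def2-SVP, ωB97X-D/def2-SVP//B3LYP-D3(BJ)/def2-SVP raises the barrier, counted from the reactant at its lowest located minimum, by 1.4 kcal/mol, both in electronic energy in the gas phase.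

What, then, are the barriers themselves, level by level? The barrier in electronic energy above the reactant at its lowest located minimum in the gas phase, always with the saddle point and the minima on both sides as optimised at B3LYP-D3(BJ)/def2-SVP, comes to 19.3 kcal/mol at B3LYP-D3(BJ)/def2-SVP, 19.4 kcal/mol at B3LYP-D3(BJ)/6-31G(d), 21.9 kcal/mol at M06-2X/6-311+G(d,p), 21.7 kcal/mol at M06-2X/6-31G(d), 17.5 kcal/mol at PBE0-D3(BJ)/def2-SVP and 20.7 kcal/mol at ωB97X-D/def2-SVP.

Now the reaction energies: how far apart do the two sides of the step lie at each level? The step carries a reaction energy in electronic energy between the separate, relaxed molecules of the two sides at B3LYP-D3(BJ)/def2-SVP in the gas phase that comes to -4.3 kcal/mol. Beside it stands a reaction energy in electronic energy between the separate, relaxed molecules of the two sides at B3LYP-D3(BJ)/6-31G(d)//B3LYP-D3(BJ)/def2-SVP in the gas phase that comes to -5.0 kcal/mol. Next come a reaction energy in electronic energy between the separate, relaxed molecules of the two sides at M06-2X/6-311+G(d,p)//B3LYP-D3(BJ)/def2-SVP in the gas phase that comes to -5.3 kcal/mol and a reaction energy in electronic energy between the separate, relaxed molecules of the two sides at M06-2X/6-31G(d)//B3LYP-D3(BJ)/def2-SVP in the gas phase that comes to -5.2 kcal/mol. The sequence closes with a reaction energy in electronic energy between the separate, relaxed molecules of the two sides at PBE0-D3(BJ)/def2-SVP//B3LYP-D3(BJ)/def2-SVP in the gas phase that comes to -4.4 kcal/mol and a reaction energy in electronic energy between the separate, relaxed molecules of the two sides at ωB97X-D/def2-SVP//B3LYP-D3(BJ)/def2-SVP in the gas phase that comes to -4.6 kcal/mol.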